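The forecaster could see the structures: `[CH:8]1=[CH:7][C@@H:5](c2cccnc2)O[CH2:4]1` on the left, `c1cncc(-[c:5]2[cH:7][cH:8][cH:4]o2)c1` and dihydrogen on the right. It could see the bonds that change, the level and the medium. The numbers of the calculation stayed hidden from it. The reactant ring has five atoms, with one oxygen between C4 and C5. C5 bears H5 and the pyridine ring, C4 bears H4, and a double bond joins C7 and C8. H5-C5 and C4-H4 break, and H5-H4 forms. 

The step drawn here, read from left to right, is a loss of dihydrogen from a five-membered ring (a 1,4-elimination across the ring).

How high should the barrier be? The forecaster reasoned that completing the furan ring would pull the step forward and help the barrier. It reasoned that two strong bonds to hydrogen would still have to stretch and that two hydrogens would have to come together across a bending ring. The forecaster judged the barrier from these two opposing demands.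

How long should the changing bonds be at the transition state? The forecaster expected C4-H4 and H5-C5 to be stretched but unbroken. It reasoned that the link between the two hydrogens would develop quickly and that H5-H4 should be close to its final length. The transition state was expected to stand central between reactant and products.

Now the energies. Barriers are counted from the reactant at its lowest located minimum; unless something else is named they are given in electronic energy, in the gas phase, at ωB97M-V/def2-TZVP//B3LYP-D3(BJ)/def2-SVP. Comparing the two ends of the step, the calculation arrives at a reaction energy in electronic energy between the separate, relaxed molecules of the two sides at ωB97M-V/def2-TZVP//B3LYP-D3(BJ)/def2-SVP in the gas phase that comes to 10.8 kcal/mol.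

Does a surrounding medium move the barrier? Going from the gas phase to the SMD (solvation model based on density) continuum model of acetonitrile at B3LYP-D3(BJ)/def2-SVP, in electronic energy, moves the barrier, counted from the reactant at its lowest located minimum, by 0.7 kcal/mol, which counts as about the same. Going from the gas phase to the SMD (solvation model based on density) continuum model of toluene at B3LYP-D3(BJ)/def2-SVP, in electronic energy, moves the barrier, counted from the reactant at its lowest located minimum, by 0.5 kcal/mol, which counts as about the same.

How high is the barrier itself? Keeping the structures of the saddle point and of the minima on both sides as B3LYP-D3(BJ)/def2-SVP gave them, the barrier in electronic energy above the reactant at its lowest located minimum in the gas phase is 48.4 kcal/mol at B3LYP-D3(BJ)/def2-SVP, 51.6 kcal/mol at B3LYP-D3(BJ)/6-31G(d), 53.7 kcal/mol at M06-2X/6-31G(d), 48.0 kcal/mol at PBE0-D3(BJ)/def2-TZVP and 52.0 kcal/mol at ωB97M-V/def2-TZVP. The blind forecast of 46.0 kcal/mol for the barrier in electronic energy above the reactant at its lowest located minimum at ωB97M-V/def2-TZVP//B3LYP-D3(BJ)/def2-SVP in the gas phase lies 6.0 kcal/mol under the calculated value.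

What kind of point lies at the top of the climb? The optimised structure there has a single imaginary frequency of 1622i cm-1. The path has a single stage. In the motion of that mode, H5-H4 makes up 53% of the stretching of the three forming and breaking bonds in the imaginary mode, H5-C5 makes up 22% of the stretching of the three forming and breaking bonds in the imaginary mode and C4-H4 makes up 25% of the stretching of the three forming and breaking bonds in the imaginary mode.

Next come the distances, beginning with the new bond. H5-H4 ends at an H5-H4 distance of 0.76 Å at the product end of the path, and the saddle point has an H5-H4 distance of 1.07 Å at the transition state. The forecast of 1.02 Å for H5-H4 is 0.05 Å shorter than the calculated value and counts as a hit. Even so, the bond is less developed and further from its final length than the forecaster's reasoning suggested.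

The bond from C4 to its departing hydrogen comes next. The reactant has a C4-H4 distance of 1.11 Å at the reactant end of the path, and the saddle point has a C4-H4 distance of 1.46 Å at the transition state. The forecast of 1.45 Å for C4-H4 is 0.01 Å shorter than the calculated value and counts as a hit.

The remaining bond to hydrogen sits at the carbon that bears the pyridine ring. The reactant has an H5-C5 distance of 1.11 Å at the reactant end of the path, and the saddle point has an H5-C5 distance of 1.52 Å at the transition state. H5-C5 at the transition state, 1.52 Å, is longer than C4-H4, 1.46 Å.

What do the reacting atoms carry? Bond orders are Wiberg bond orders in the IAO basis and charges are IAO charges, at B3LYP-D3(BJ)/def2-SVP. The calculation places 0.13 e on H5 at the reactant end of the path and 0.00 e on H5 at the transition state. The partner hydrogen has 0.13 e on H4 at the reactant end of the path and 0.02 e on H4 at the transition state. The carbon that bears the pyridine ring has 0.10 e on C5 at the reactant end of the path and 0.15 e on C5 at the transition state. The carbon across the ring oxygen has -0.03 e on C4 at the reactant end of the path and 0.01 e on C4 at the transition state.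

How far has each bond travelled at the saddle point? The three bonds that form or break show H5-H4 with a bond order of 0.40, H5-C5 with a bond order of 0.45 and C4-H4 with a bond order of 0.49. The bond order of H5-C5 at the transition state, 0.45, and that of C4-H4, 0.49, are about the same. The ring bonds answer the same question with C5-C7 with a bond order of 1.20 at the transition state, C8-C4 with a bond order of 1.22 and C7-C8 with a bond order of 1.65. As for progress, H5-H4 has covered 40% of the way to its product bond order, H5-C5 has covered 51% of the way to its product bond order and C4-H4 has covered 47% of the way to its product bond order. H5-C5 and C4-H4 are about equally far along at the transition state. On average the three forming and breaking bonds stand at 46% of their change in bond order at the transition state. As for the look of the saddle point, the blind forecast that the transition state would be central holds: this is a central transition state.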